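`O=[S:6]1(=O)[CH2:4][CH:3]=[CH:2][C@@H:1]1C1CCC1`

Which bonds have to be made and broken, from C1 through C4 and at S6, in `O=[S:6]1(=O)[CH2:4][CH:3]=[CH:2][C@@H:1]1C1CCC1>>O=[S:6]=O.C1CC(/[CH:1]=[CH:2]/[CH:3]=[CH2:4])C1`?

The step drawn here, read from left to right, is a cheletropic loss of sulfur dioxide from a 3-sulfolene to a diene.

What is the reactant? It is a five-membered ring of S6, C4, C3, C2 and C1. S6 carries two oxygen atoms, each drawn with a double bond, and it is bonded to both C4 and C1. C4 is a methylene carbon between S6 and C3. C3 and C2 each carry one hydrogen and share the one carbon-carbon double bond of the ring. C1 is drawn as a stereocentre.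

What sits at the reacting atoms beyond the ring? The one substituent is a cyclobutyl group, a four-membered ring of carbon, and it stands on C1 beside one hydrogen. C4 carries two hydrogens. So the two carbons bonded to S6 differ as drawn: one bears the cyclobutyl group, the other hydrogen alone.

Which bonds to sulfur are lost? C4-S6 breaks and C1-S6 breaks in the same step, and S6 leaves with its two oxygen atoms as sulfur dioxide.

What happens along the carbon chain? C4-C3 rises to a double bond. C2-C1 rises to a double bond. C3-C2 drops to a single bond. Every pair of atoms bonded in the products is already bonded in the reactant.

What is new in the product? The five-membered ring has opened to a chain with two double bonds. C4 is now a terminal methylene, and C1 bears one hydrogen and the cyclobutyl group, drawn trans to C3 across C2-C1.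

Barriers from the reactant at its lowest located minimum, in electronic energy, in the gas phase, on geometries optimised at B3LYP-D3(BJ)/def2-SVP.

-0.6 kcal/mol: by so much this step's barrier moves from B3LYP/def2-SVP, 18.5 kcal/mol, to B3LYP-D3(BJ)/def2-SVP, 17.9 kcal/mol.

Eight of ten of the 477 steps of its class computed alike show a move between -1.0 kcal/mol and +1.1 kcal/mol, with a median of 0.0 kcal/mol: this step lies inside that span.

A small median move, 0.0 kcal/mol: on a next step of this class computed alike allow for 1.1 kcal/mol around the barrier at B3LYP/def2-SVP with the median added: so near the sum came to the barrier at B3LYP-D3(BJ)/def2-SVP in eight of ten or more of these steps.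

Tried on this step: 18.5 kcal/mol expected, 17.9 kcal/mol found at B3LYP-D3(BJ)/def2-SVP: off by 0.6 kcal/mol, inside the allowance. This step's barrier is better taken from ωB97M-V/def2-TZVP, which on the same geometries gives 32.7 kcal/mol.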